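`[H]/[N:1]=[C:4](/[C:3](N)=[N:8]/N)[NH:6]C`

In this reaction one bond forms, N6-N8, and one bond breaks, N6-C4. Which other reactions change the same bonds, and how high do their barriers stand? Before that question can be taken up, the case itself has to be read off its drawings.

What does the reactant look like? It is `[H]/[N:1]=[C:4](/[C:3](N)=[N:8]/N)[NH:6]C`. C4 carries the imine nitrogen N1 by a double bond, the methylamino nitrogen N6 by a single bond, and its neighbour C3. C3 in turn bears an amino group and is doubly bonded to N8, which carries an amino group of its own.

What becomes of these atoms? The product is `C[NH:6][N:8](N)[C:3](N)=[C:4]=[NH:1]`. N6, with its methyl group, has left C4 and now sits on N8. In the drawings C3-N8 drops to a single bond and C3-C4 rises to a double bond. C4 keeps two neighbours, C3 and N1, with a double bond drawn to both. The whole event is a shift of the methylamino group from one end of the chain C4, C3, N8 to the other.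

What shape must the saddle point take? N6 has to reach N8 while it is still held by C4, so N6, C4, C3 and N8 close a ring of four atoms. N1 stays outside that ring.

How high is the climb through such a ring? For what comes next, energies are given in electronic energy at ωB97M-V/def2-TZVP//B3LYP-D3(BJ)/def2-SVP in the gas phase, unless something else is named, and a barrier is counted from the minimum at the reactant end of the path. For this shift the calculation finds a barrier of 96.1 kcal/mol in electronic energy above the minimum at the reactant end of the path at ωB97M-V/def2-TZVP//B3LYP-D3(BJ)/def2-SVP in the gas phase. The product end of the path lies at a reaction energy of 69.1 kcal/mol in electronic energy between the minima at the two ends of the path at ωB97M-V/def2-TZVP//B3LYP-D3(BJ)/def2-SVP in the gas phase.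

Now back to the opening question: which reactions count as relatives of this one? The class is defined by the bonds that form, break and change their bond order (N6-N8 forms, N6-C4 breaks, and C3-C4 and C4-N1 and C3-N8 change their bond order), by one reactant molecule and by the RGD1 data set, computed anew at B3LYP-D3(BJ)/def2-SVP; nothing else is shared by rule. The numbers of the class are counted over 43 of the reactions of this class from the RGD1 data set that we have computed anew, each with a path of our own that joins its two ends.

Where do the barriers of these relatives lie? Their middle is marked by a median barrier of the class of 86.4 kcal/mol in electronic energy above the minimum at the reactant end of the path. The spread around it runs from a 10th-percentile barrier of the class of 71.1 kcal/mol to a 90th-percentile barrier of the class of 97.6 kcal/mol.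

What does the card say about the present case when that case is set aside? Here the class card's estimate of 86.3 kcal/mol for the barrier in electronic energy above the minimum at the reactant end of the path at ωB97M-V/def2-TZVP//B3LYP-D3(BJ)/def2-SVP in the gas phase, made without this reaction, came out 9.8 kcal/mol too low. How good is such an estimate across the counted reactions? That test returns a mean absolute error of 9.7 kcal/mol for the card's own estimate of the barrier in electronic energy (the median of the other members), each member left out in turn.

Can the geometry of the saddle point be estimated in the same way? The counted reactions show a median N6-N8 length of 1.81 Å at the transition states of the class, with a 90th-percentile N6-N8 length of 1.94 Å. For the breaking bond there is a 10th-percentile N6-C4 length of 1.55 Å.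

What follows for the forming bond of this reaction? For it, the class card's estimate of 1.81 Å for N6-N8 at the transition state, made without this reaction, came out 0.10 Å too long. For the breaking bond, the class card's estimate of 1.57 Å for N6-C4 at the transition state, made without this reaction, came out 0.03 Å too long. The optimised saddle point itself has N6-N8 at 1.71 Å and N6-C4 at 1.54 Å at the transition state.

How far along are the two bonds at that point? For this question, by bond order is meant the Wiberg bond order in the IAO basis, at B3LYP-D3(BJ)/def2-SVP. On that scale, at the transition state, N6-N8 is further along than N6-C4, and the transition state is central.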